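How do these two molecules become one ring, bond by bond, and where on the way does the top of the climb lie?

Let us take it slowly, and start from the drawing: `C[N+:1](=[CH2:6])[N-:5]C(=O)C(F)(F)F.C/[CH:2]=[CH:8]/CO>>C[N:1]1[CH2:6][C@@H:8](CO)[C@H:2](C)[N:5]1C(=O)C(F)(F)F`. In the nitrogen-containing partner, `C[N+:1](=[CH2:6])[N-:5]C(=O)C(F)(F)F`, N1 carries a methyl group, a double bond to the methylene end C6 and the formal plus charge. Right beside it sits N5, with the formal minus charge and a carbonyl group that leads on to a trifluoromethyl group. So the two ends of this three-atom unit are C6 and N5. The other partner, `C/[CH:2]=[CH:8]/CO`, has its double bond between C2, which bears a methyl group, and C8, which bears a hydroxymethyl group.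

As drawn, from left to right, this step is a 1,3-dipolar cycloaddition of an azomethine imine to an alkene.

The product, `C[C@H:2]1[C@H:8](CO)[CH2:6][N:1](C)[N:5]1C(=O)C(F)(F)F`, is a five-membered ring. Going round it, the atoms are N1, C6, C8, C2 and N5; the substituents stay where they were, and the formal charges are gone. Two bonds form, C6-C8 and N5-C2. C6-N1 drops to a single bond, and so does C8-C2. The calculation follows the exo transition state, with the methyl group on C2 as the reference group.

Before we walk along the path, two conventions. For the energies, unless something else is named, barriers are counted from the complex of the two partners and given in electronic energy, in the gas phase, at B3LYP-D3(BJ)/def2-SVP. For the bonds, bond orders are Wiberg bond orders in the IAO basis.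

Keep your eye on two pairs of atoms, C6 with C8 and N5 with C2. Once 1% of the stretch of the path in which the bonds change lies behind, the electronic energy at B3LYP-D3(BJ)/def2-SVP in the gas phase has come to 3.8 kcal/mol above the complex of the two partners; C6-C8 measures 2.74 Å (bond order 0.06), N5-C2 measures 2.64 Å (0.05).

Where does the transition state lie? Early or late is judged here by the bond orders: on average the two forming bonds have come 35% of their way at the transition state (early under 40%, late over 60%), which makes it early; the place on the way, in per cent of the stretch, is a second measure. On the second measure, 41% of the stretch of the path in which the bonds change lies before the transition state. At this saddle point the calculation puts a barrier of 11.1 kcal/mol at B3LYP-D3(BJ)/def2-SVP in the gas phase, in electronic energy, above the complex of the two partners. Beside it stands a barrier of 15.1 kcal/mol at ωB97M-V/def2-TZVP//B3LYP-D3(BJ)/def2-SVP in the gas phase, in electronic energy, above the complex of the two partners.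

Now compare the two new bonds, C6-C8 and N5-C2. Which of them has come further at the transition state? C6-C8 is further along than N5-C2 at the transition state. And do they change together or one after the other? Along the path C6-C8 changes before N5-C2. You can put a mark on each of them: C6-C8 has made half of its change by 45% of the stretch of the path in which the bonds change, and N5-C2 has made half of its change by 61% of that stretch. The path has a single stage.

Return now to C6 and N5, the two ends of the three-atom unit. Once 50% of the stretch of the path in which the bonds change lies behind, the electronic energy at B3LYP-D3(BJ)/def2-SVP in the gas phase has come to 9.8 kcal/mol above the complex of the two partners; C6-C8 measures 1.95 Å (bond order 0.59), N5-C2 measures 2.26 Å (0.36). The path goes on beyond the point at 50% of that stretch: the energy there is still 44.0 kcal/mol above the minimum at the product end of the path. The step as drawn comes with a reaction energy of -34.2 kcal/mol at B3LYP-D3(BJ)/def2-SVP in the gas phase, in electronic energy, between the minima at the two ends of the path.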